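`COC(OC)[N+:6]([BH3-:8])=[CH2:7]>>COC(OC)[N:6]([BH2:8])[CH3:7]`

`COc1ccc([N+:6]([BH3-:8])=[CH2:7])cc1>>COc1ccc([N:6]([BH2:8])[CH3:7])cc1`

Taken from left to right as drawn, each of the two reactions is a hydride shift from boron to carbon in the Lewis adduct of a borane and an imine.

Swap one group on N6 and you get from one drawing to the other: the dimethoxymethyl member has a dimethoxymethyl group there, and the 4-methoxyphenyl member has a 4-methoxyphenyl group. Each left-hand side is a single molecule with a formal positive charge on N6 and a formal negative charge on B8. N6 is double-bonded to the methylene carbon C7 and singly bonded to B8, and B8 carries three hydrogens, H8 among them. Each right-hand side is also a single molecule, now with no formal charges. B8 has two hydrogens left, and C7 has become a methyl carbon with three. The two reactions make and break the same bonds. The C7-H8 bond is new on the right-hand side, and the B8-H8 bond is gone. C7-N6 drops to a single bond. On both sides of both reactions, the changed group is bonded directly to N6, one of the two atoms of C7-N6. The dimethoxymethyl member is attached through the carbon that bears the two methoxy groups, and the 4-methoxyphenyl member through the ring carbon para to the methoxy group.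

Structures are not part of the comparison: reactants and products are those optimised at B3LYP-D3(BJ)/def2-SVP for both levels; a difference of 1.0 kcal/mol or less is too close to call; above that, the lower reaction energy is the more negative or less positive one; the four reaction energies are electronic energies, computed for the gas phase; a reaction energy is, for both members, the difference between the reactant and the product, each at its lowest located minimum, left-hand side subtracted from right-hand side.

The dimethoxymethyl member has a reaction energy of -33.6 kcal/mol at B3LYP-D3(BJ)/def2-SVP, the 4-methoxyphenyl member one of -30.4 kcal/mol: the dimethoxymethyl member is lower in reaction energy by 3.2 kcal/mol.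

At ωB97M-V/def2-TZVP, -33.8 kcal/mol is computed as the reaction energy of the dimethoxymethyl member, -31.0 kcal/mol as that of the 4-methoxyphenyl member; the dimethoxymethyl member's reaction energy is the lower of the two, by 2.8 kcal/mol.

Subtracting the dimethoxymethyl member's reaction energy from the 4-methoxyphenyl member's gives the energy of a formal exchange: the 4-methoxyphenyl member's reaction forwards, the dimethoxymethyl member's backwards.

From B3LYP-D3(BJ)/def2-SVP to ωB97M-V/def2-TZVP, -0.2 kcal/mol is the shift of the dimethoxymethyl member's reaction energy and -0.6 kcal/mol that of the 4-methoxyphenyl member's; that takes the difference from +3.2 kcal/mol to +2.8 kcal/mol: a change of 0.4 kcal/mol.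

From 95 reactions of this class 130 pairs were formed and counted: a reaction energy shifts by 0.3 kcal/mol in the median, a difference by 0.3 kcal/mol (sizes only); eight in ten differences change by 0.6 kcal/mol at most; a lower member is named at B3LYP-D3(BJ)/def2-SVP in 86 pairs; at ωB97M-V/def2-TZVP that member stays lower in 79, gives way in none, and the call is too close in 7; this pair was itself counted for the class.

If a pair is a new one of this class, the difference at B3LYP-D3(BJ)/def2-SVP serves as the estimate at ωB97M-V/def2-TZVP, to within 0.6 kcal/mol eight times out of ten; of the 86 ranked pairs the ranking survives in 79; single reaction energies are shifted no more than differences in this class: 0.3 kcal/mol against 0.3 kcal/mol in the median; whether either level is right in itself, these counts do not say.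

In this pair the difference changes by 0.4 kcal/mol, within the rule's 0.6 kcal/mol; at B3LYP-D3(BJ)/def2-SVP as at ωB97M-V/def2-TZVP, the lower reaction energy belongs to the dimethoxymethyl member.

How often such an estimate holds was counted on some computed cases of the class; for further cases it may hold less often.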